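Notes to self on the ring expansion `[H]/[O+:9]=[C-:6]/[CH:3]1N(O)[CH:8]=[N:4]1>>On1[cH:8][n:4][c:6]([OH:9])[cH:3]1`.

Start from the drawing. The reactant `[H]/[O+:9]=[C-:6]/[CH:3]1[N:4]=[CH:8]N1O` has a four-membered ring made of C3, the nitrogen that carries a hydroxyl group, C8 and N4. C8 and N4 are drawn with a double bond between them. C3 carries one hydrogen and, outside the ring, the carbon C6. C6 is drawn with a negative formal charge and a double bond to O9, which holds a hydrogen and the positive formal charge. So C6 stands one atom away from N4, with C3 in between.

The product `[OH:9][c:6]1[cH:3]n(O)[cH:8][n:4]1` is a five-membered ring in which C6 sits between C3 and N4 and O9 is a plain hydroxyl group on C6. Reading one drawing against the other: C6-N4 forms and C3-N4 breaks. N4 moves from C3 to the neighbouring C6. At the saddle point the reacting atoms C3, N4 and C6 form a ring of three atoms.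

The saddle point and the minima on both sides come from optimisation at B3LYP-D3(BJ)/def2-SVP; each of the other levels is a single point on those geometries.

Questions to keep open. How high is the climb for this shift of N4? How much energy separates the two ends of the path? By how much does the barrier move when the level changes?

Convention for the energies: barriers are counted from the minimum at the reactant end of the path; unless something else is named they are given in electronic energy, in the gas phase, at B3LYP-D3(BJ)/def2-SVP.

Barriers: the calculation gives that with the saddle point and the minima on both sides kept as optimised at B3LYP-D3(BJ)/def2-SVP, the barrier in electronic energy above the minimum at the reactant end of the path in the gas phase comes to 28.6 kcal/mol at M06-2X/def2-TZVP, 28.8 kcal/mol at ωB97M-V/def2-TZVP and 25.8 kcal/mol at B3LYP-D3(BJ)/def2-SVP.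

Now the two ends of the path. At the geometry's own level the calculation gives a reaction energy of -96.2 kcal/mol in electronic energy between the minima at the two ends of the path at B3LYP-D3(BJ)/def2-SVP in the gas phase. The next functional gives a reaction energy of -92.8 kcal/mol in electronic energy between the minima at the two ends of the path at M06-2X/def2-TZVP//B3LYP-D3(BJ)/def2-SVP in the gas phase. The remaining one gives a reaction energy of -88.5 kcal/mol in electronic energy between the minima at the two ends of the path at ωB97M-V/def2-TZVP//B3LYP-D3(BJ)/def2-SVP in the gas phase.

Then the shifts of the barrier, same order of levels. According to the calculation, going from B3LYP-D3(BJ)/def2-SVP to M06-2X/def2-TZVP//B3LYP-D3(BJ)/def2-SVP, in electronic energy in the gas phase, raises the barrier, counted from the minimum at the reactant end of the path, by 2.8 kcal/mol. Likewise, going from B3LYP-D3(BJ)/def2-SVP to ωB97M-V/def2-TZVP//B3LYP-D3(BJ)/def2-SVP, in electronic energy in the gas phase, raises the barrier, counted from the minimum at the reactant end of the path, by 2.9 kcal/mol.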